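The bonds to be made, and the bonds that change order, can be read off the atom labels of this reaction: `COC[C:6](COC/[CH:4]=[CH:5]/[CH:8]=[CH2:9])=[CH2:1]>>COC[C@@:6]12COC[C@H:4]1[CH:5]=[CH:8][CH2:9][CH2:1]2`. The step drawn here, read from left to right, is an intramolecular Diels-Alder reaction. The reactant `[CH2:9]=[CH:8]/[CH:5]=[CH:4]/COC[C:6](=[CH2:1])COC` is one open chain that holds both reacting parts. One part is the diene, four carbons in a row, C4, C5, C8 and C9, with a double bond between C4 and C5 and another between C8 and C9. C9 is a bare methylene end, and C4 bears one hydrogen and a carbon of the tether. The other part is the alkene between C6 and C1. C1 is a methylene end. C6 carries no hydrogen: it bears a methoxymethyl group and the other end of the tether. That tether runs from C6 through a methylene, an oxygen and another methylene to C4. Two bonds form: C9-C1 joins the two methylene ends, and C4-C6 joins the two carbons that hold the tether. In the same step C8-C5 rises to a double bond, while C9-C8, C5-C4 and C1-C6 each drop to a single bond. No bond breaks outright. The product `COC[C@:6]12[CH2:1][CH2:9][CH:8]=[CH:5][C@@H:4]1COC2` has two new rings that share C4-C6: a six-membered all-carbon ring with its one double bond between C5 and C8, and a five-membered ring that holds the oxygen. C6 is now a quaternary carbon with four carbon neighbours, and C4 keeps its one hydrogen. Geometries from B3LYP-D3(BJ)/def2-SVP; on them electronic energies in the gas phase, barriers from the reactant at its lowest located minimum. The barrier of this step: 27.4 kcal/mol at M06-2X/def2-TZVP; 27.8 kcal/mol at ωB97M-V/def2-TZVP; the move, +0.4 kcal/mol. The 329 steps of its class computed alike show +0.2 kcal/mol in the median for that change, eight of ten between -0.2 kcal/mol and +0.7 kcal/mol: this step lies inside that span. A small median move, +0.2 kcal/mol: on a next step of this class computed alike allow for 0.5 kcal/mol around the barrier at M06-2X/def2-TZVP with the median added: so near the sum came to the barrier at ωB97M-V/def2-TZVP in eight of ten or more of these steps. On this step itself 27.4 kcal/mol with the median added gives 27.6 kcal/mol, 0.2 kcal/mol from the 27.8 kcal/mol at ωB97M-V/def2-TZVP: within that allowance.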